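When the methyl vinyl ether meets this tetrazine, which of its two alkene carbons stands closer to the ring at the saddle point?

The reaction as drawn is `C(=O)(c1ccc(-[c:8]2[n:7][n:10][c:1](C)[n:5][n:4]2)cc1)NCc1ccc(s1)S(=O)(c1ccccn1)=O.[CH2:9]=[CH:2]OC>>O=S(c1sc(cc1)CNC(c1ccc([C@:8]23[N:4]=[N:5][C@@:1](C)([N:10]=[N:7]3)[C@H:2](OC)[CH2:9]2)cc1)=O)(=O)c1ccccn1`.

The drawing shows a cycloaddition of an alkene to a tetrazine, as far as the bicycle that still holds nitrogen.

Which bonds have to change? Two bonds form, C8-C9 and C1-C2, each joining a ring carbon of the substrate to an alkene carbon of the methyl vinyl ether. The alkene bond C9-C2 turns into a single bond. The tetrazine ring has six atoms, two carbons and four nitrogens. In the product, C1-N5, C1-N10, N4-C8 and C8-N7 each drop to a single bond, and N5-N4 and N7-N10 each rise to a double bond.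

Which groups sit on the reacting atoms? C1 carries a methyl group, and C8 carries an aryl ring that bears the amide side chain. On the alkene, C2 carries the methoxy group and C9 is a methylene end. The new bonds therefore join unlike pairs: the methyl-bearing C1 to the methoxy-bearing C2, and the aryl-bearing C8 to the methylene end C9.

Do these unlike pairs have equal distances at the transition state? C8-C9 in the transition state, 2.00 Å, is shorter than C1-C2, 2.20 Å. Against these stand C8-C9 measuring 1.55 Å at the end of the path and C1-C2 measuring 1.56 Å at the end of the path.

How far has each bond changed at the transition state? In what follows, the charges and the Wiberg bond orders come from GFN2-xTB. The two new bonds show C8-C9 with a bond order of 0.41 at the saddle point and C1-C2 with a bond order of 0.25. The alkene bond stands at C9-C2 with a bond order of 1.43.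

What has happened inside the ring? Around C8 the computation returns N4-C8 with a bond order of 1.19 and C8-N7 with a bond order of 1.18. Around C1 it has C1-N5 with a bond order of 1.24 and C1-N10 with a bond order of 1.24. The nitrogen pairs show N5-N4 with a bond order of 1.54 and N7-N10 with a bond order of 1.56.

Which partner gives electrons? At this saddle point, the methyl vinyl ether has given up electron density at the saddle point, and the substrate has taken up electron density at the saddle point.

How high does the barrier lie? For the energies, gas-phase electronic energy is meant, measured from the isolated molecules. Both geometries and energies stem from a neural network potential, OrbMol v2. The potential approximates ωB97M-V in def2-TZVPD. Geometries and energies both carry a correction from a small network taught on related steps at the potential's target DFT level. This step has a 15.5 kcal/mol barrier. The barrier comes from one initial conformer.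

And where does the step finish? Next comes an energy change of -16.6 kcal/mol between the isolated, relaxed molecules of the two sides.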